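Can you walk me through this step, from the left side to the right: `C/[C:5]([CH3:3])=[C:1](\c1ccc(C#N)cc1)[CH:4]=[O:9]>>C[C:5](=[CH2:3])/[C:1](c1ccc(C#N)cc1)=[CH:4]\[OH:9]`?

Gladly, and we will take it slowly. Start with the left side, reading only what is drawn. C1 carries three things: the benzene ring with its cyano group, the carbonyl carbon C4, and a double bond to C5. C4 holds one hydrogen and a double bond to O9. C5 carries two methyl groups, and one of them is built on C3, which holds H3, the hydrogen that moves.

Now walk along the chain from that methyl carbon: C3, C5, C1, C4, O9. The two ends of this chain are the atoms that trade H3. On the right side the former H3 sits on O9, C3 has become a methylene end on C5, and the second methyl group and the ring are drawn as they were. So H3-C3 breaks and H3-O9 forms. The drawing also tells us what the chain must do: C3-C5 rises to a double bond, C5-C1 drops to a single bond, C1-C4 rises to a double bond and C4-O9 drops to a single bond.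

The step drawn here, read from left to right, is a [1,5] sigmatropic shift of hydrogen from a methyl group, cis to the carbonyl group, to the oxygen of an enone or enal, giving a dienol.

We need two conventions for the numbers that come. Here, unless the sentence names something else, read every energy as electronic energy at B3LYP-D3(BJ)/def2-SVP in the gas phase and every barrier as measured from the minimum at the reactant end of the path. Likewise, by bond order is meant the Wiberg bond order in the IAO basis.

Keep your eye on H3 and the two bonds that concern it, H3-C3 and H3-O9, as we go along the path: 1% of the way along the stretch of the path in which the bonds change, the electronic energy at B3LYP-D3(BJ)/def2-SVP in the gas phase lies 8.2 kcal/mol above the minimum at the reactant end of the path; H3-O9 measures 1.87 Å (bond order 0.04), H3-C3 measures 1.10 Å (0.88).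

Where along this stretch does the transition state lie? The transition state lies at 44% of the stretch of the path in which the bonds change. How high does it stand? In the calculation, the climb comes out as a barrier of 24.9 kcal/mol in electronic energy above the minimum at the reactant end of the path at B3LYP-D3(BJ)/def2-SVP in the gas phase, with a barrier of 28.3 kcal/mol in electronic energy above the minimum at the reactant end of the path at ωB97M-V/def2-TZVP//B3LYP-D3(BJ)/def2-SVP in the gas phase beside it. And how far have the bond changes come there? Judged by how far the bond changes have come at the transition state, 53% on average (under 40% early, over 60% late), the transition state is central; the per cent of the stretch says where it lies on the way, which is another measure. The path has a single stage.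

Go to H3-O9 and H3-C3 once more, at the next point where we stop: 49% of the way along the stretch of the path in which the bonds change, the electronic energy at B3LYP-D3(BJ)/def2-SVP in the gas phase lies 23.7 kcal/mol above the minimum at the reactant end of the path; H3-O9 measures 1.16 Å (bond order 0.53), H3-C3 measures 1.47 Å (0.32).

The path goes on beyond the point at 49% of that stretch: the energy there is still 16.5 kcal/mol above the minimum at the product end of the path. The calculation gives a reaction energy that comes to 7.2 kcal/mol in electronic energy between the minima at the two ends of the path at B3LYP-D3(BJ)/def2-SVP in the gas phase.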